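`C[N+:7](C)([C@@H:6](C1OCCO1)[CH:8]=[CH2:9])[O-:4]`

The bond to be made, C9-O4, and the bond to be broken, C6-N7, can be read off the reaction as drawn: `C[N+:7](C)([C@@H:6](C1OCCO1)[CH:8]=[CH2:9])[O-:4]>>C[N:7](C)[O:4][CH2:9]/[CH:8]=[CH:6]\C1OCCO1`. The step drawn here, read from left to right, is a [2,3]-Meisenheimer rearrangement of an allylic amine oxide. On the left stands an amine oxide: N7 carries a formal positive charge and is bonded to two methyl groups, to C6 and to O4, which carries a formal negative charge. C6 is a stereocentre bearing one hydrogen, a dioxolane substituent and a vinyl group made up of C8 and C9, with C9 as its methylene end. The dioxolane is a saturated ring of five atoms, two of them oxygen, and those two flank the carbon attached to the chain. On the right stands an uncharged hydroxylamine ether, in which N7 is bonded to two methyl groups and to O4, and O4 is bonded to C9. C9-C8 drops to a single bond, and C8-C6 rises to a double bond. That double bond is drawn cis, with C9 and the dioxolane ring on the same side, and C6, now bearing one hydrogen and the ring, is no stereocentre. One set of geometries, optimised at B3LYP-D3(BJ)/def2-SVP, serves both levels; reaction energies are differences between the reactant and the product, each at its lowest located minimum; electronic energies in the gas phase are used throughout. The reaction energy of this step is -14.0 kcal/mol at B3LYP-D3(BJ)/def2-SVP, -11.2 kcal/mol at B3LYP-D3(BJ)/def2-TZVP; that is a shift of +2.8 kcal/mol. Within the class, over 91 counted steps, the shift has a median of +3.5 kcal/mol, eight of ten from +2.6 kcal/mol to +4.5 kcal/mol; among those counted, this step lies inside that span. For a further step in this class, add 3.5 kcal/mol to the value at B3LYP-D3(BJ)/def2-SVP, and the result estimates that step's reaction energy at B3LYP-D3(BJ)/def2-TZVP, allowing 1.0 kcal/mol, that span's farthest reach from its median; the margin tells how well the one level can stand in for the other in this class, not how accurate either is. Applied to this step, the rule turns -14.0 kcal/mol into -10.5 kcal/mol (plus 3.5 kcal/mol), where B3LYP-D3(BJ)/def2-TZVP gives -11.2 kcal/mol; the two values lie 0.7 kcal/mol apart, inside the margin; without the median shift the two values lie 2.8 kcal/mol apart.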